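I read the bonds off the drawing: `O=[c:2]1[o:1][c:9](-c2c(F)c(F)c(F)c(F)c2F)[n:5][n:3]1C1CC1>>O=[C:2]=[O:1].Fc1c(F)c(F)c([C:9]#[N+:5][N-:3]C2CC2)c(F)c1F`. C9-O1 breaks. N3-C2 breaks. No bond forms between atoms that were apart.

The ring of the reactant has five atoms: O1, C2, N3, N5 and C9. C2 carries the exocyclic oxygen. C9 carries the pentafluorophenyl group. N3 carries the cyclopropyl group. With both bonds gone, C2 leaves with O1 and the exocyclic oxygen. C2-O1 rises to a double bond, and that fragment is carbon dioxide. What remains is the open chain of C9, N5 and N3. It is drawn with C9-N5 as a triple bond, a positive charge on N5 and a negative charge on N3.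

As drawn, from left to right, this step is a loss of carbon dioxide from a 1,3,4-oxadiazol-2(3H)-one to a nitrile imine.

I have the step. Now its energy. The saddle point and the minima on both sides were optimised at B3LYP-D3(BJ)/def2-SVP. Every other level here is a single point on those structures. How high is this saddle point? What does a change of level do to that number? Unless something else is named, barriers are counted from the reactant at its lowest located minimum and given in electronic energy, in the gas phase, at B3LYP-D3(BJ)/def2-SVP.

I take the basis set next. In electronic energy in the gas phase, the change from B3LYP-D3(BJ)/def2-SVP to B3LYP-D3(BJ)/def2-TZVP//B3LYP-D3(BJ)/def2-SVP lowers the barrier, counted from the reactant at its lowest located minimum, by 3.3 kcal/mol. Now I hold the basis set and change the functional. In electronic energy in the gas phase, the change from B3LYP-D3(BJ)/def2-SVP to ωB97X-D/def2-SVP//B3LYP-D3(BJ)/def2-SVP raises the barrier, counted from the reactant at its lowest located minimum, by 7.8 kcal/mol.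

Now the barriers themselves, in the same order, starting from the level of the geometry. The calculation arrives at a barrier of 52.8 kcal/mol above the reactant at its lowest located minimum, in electronic energy at B3LYP-D3(BJ)/def2-SVP in the gas phase. Next in line stands a barrier of 49.5 kcal/mol above the reactant at its lowest located minimum, in electronic energy at B3LYP-D3(BJ)/def2-TZVP//B3LYP-D3(BJ)/def2-SVP in the gas phase. Then comes a barrier of 60.6 kcal/mol above the reactant at its lowest located minimum, in electronic energy at ωB97X-D/def2-SVP//B3LYP-D3(BJ)/def2-SVP in the gas phase.

One question remains: what separates the two ends of the step? I set the reactant against carbon dioxide and the open chain, each on its own. The step comes to a 41.6 kcal/mol reaction energy between the separate, relaxed molecules of the two sides, in electronic energy at B3LYP-D3(BJ)/def2-SVP in the gas phase. Next I write down a 34.6 kcal/mol reaction energy between the separate, relaxed molecules of the two sides, in electronic energy at B3LYP-D3(BJ)/def2-TZVP//B3LYP-D3(BJ)/def2-SVP in the gas phase. The third entry is a 48.6 kcal/mol reaction energy between the separate, relaxed molecules of the two sides, in electronic energy at ωB97X-D/def2-SVP//B3LYP-D3(BJ)/def2-SVP in the gas phase. Outside that comparison, ωB97M-V/def2-TZVP, which benchmarks usually find more accurate, gives this step a barrier of 59.5 kcal/mol on the same geometries. ωB97M-V/def2-TZVP also gives this step a reaction energy of +46.2 kcal/mol, though it may overshoot there.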